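`C[Si](C)(C)C[C:6]1=[CH:11][C@H:4]2[N:9]=[N:10][C@:3]1(C)[N:1]=[N:7]2`

C3-N1 and N7-C4 are the two bonds at issue in `C[Si](C)(C)C[C:6]1=[CH:11][C@H:4]2[N:9]=[N:10][C@:3]1(C)[N:1]=[N:7]2>>C[Si](C)(C)C[c:6]1[c:3](C)[n:10][n:9][cH:4][cH:11]1.[N:7]#[N:1]`. As drawn, from left to right, this step is a retro-Diels-Alder loss of dinitrogen from the bicyclic adduct of an azine and an alkyne. The reactant is a bicycle of eight ring atoms, with C3 and C4 as its bridgeheads and three bridges of two atoms between them: C6 and C11, N9 and N10, N1 and N7, each pair joined by a double bond as drawn. C3-N1 and N7-C4 both break, and the pair N1 and N7 leaves as dinitrogen, the one product with no carbon in it; N1-N7 rises to a triple bond. No pair of atoms unbonded in the reactant is joined in the products. The other product is a pyridazine, a six-membered ring of C3, C6, C11, C4, N9 and N10 with its two nitrogens adjacent. C3-N10, C3-C6, C4-N9 and C4-C11, drawn single in the reactant, gain double-bond character in that ring; N9-N10 and C6-C11, drawn double in the reactant, are ring bonds of the pyridazine. C3 carries a methyl group and C4 a hydrogen, while C6, bonded to C3, carries the trimethylsilylmethyl group. C3 and C4 are drawn as stereocentres in the reactant and as plain ring atoms in the pyridazine. Each reaction energy is taken between the separate, relaxed molecules of the two sides; the comparison is of electronic energies in the gas phase; both levels are run on one set of geometries, from B3LYP-D3(BJ)/def2-SVP. From B3LYP-D3(BJ)/def2-SVP to B3LYP-D3(BJ)/def2-TZVP this step's reaction energy goes from -59.5 kcal/mol to -64.2 kcal/mol, a shift of -4.7 kcal/mol. Within the class, over 44 counted steps, the shift has its median at -4.2 kcal/mol; -4.5 kcal/mol to -4.0 kcal/mol holds eight of ten; among those counted, this step lies under that span. For a further step of this class, take 4.2 kcal/mol off its reaction energy at B3LYP-D3(BJ)/def2-SVP to estimate the one at B3LYP-D3(BJ)/def2-TZVP, allowing 0.3 kcal/mol, that span's farthest reach from its median; the margin tells how well the one level can stand in for the other in this class, not how accurate either is. For this step the rule yields -59.5 kcal/mol less 4.2 kcal/mol, that is -63.7 kcal/mol; the value computed at B3LYP-D3(BJ)/def2-TZVP is -64.2 kcal/mol, 0.5 kcal/mol away, outside the margin.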